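What can be read off the drawing before any number is asked for? The reactant `[H]/N=C1/[C:5](C)=[C:4]([NH2:2])[CH:1]1C` is a four-membered ring made of C1, C4, C5 and a carbon that bears an exocyclic imine. C4 carries the amino group with N2. C5 carries a methyl group and is drawn with a double bond to C4. C1 is a saturated ring carbon with a hydrogen and a methyl group of its own. In the product `[H]/N=C1/[C:5](C)([C-:4]=[NH2+:2])[CH:1]1C` the ring has three members: C1, C5 and the imine carbon. C4 now stands outside the ring, bonded only to C5 and N2, and is drawn with a negative formal charge next to a positive nitrogen. So C1-C5 forms and C1-C4 breaks, and the three reacting carbons make a three-membered ring at the transition state.

What would one guess from that alone? The forecaster reasoned that turning an alkene carbon into a carbon with only two neighbours should cost a great deal. It thought that the amino group would give back part of this cost, and it expected the step to remain strongly uphill. From that the forecaster inferred that the transition state should look like the product and should come late. The forecaster argued that C1 would have to loosen its hold on C4 before it could bridge to C5, so that the breaking should lead and the forming should follow. It expected the two changes to overlap in one continuous motion, so that the path would run in a single stage.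

Before any of this can be tested, two conventions have to be fixed. On energies: unless something else is named, an energy here is an electronic energy at B3LYP-D3(BJ)/def2-SVP in the gas phase, and a barrier is counted from the minimum at the reactant end of the path. On the bonds: bond orders are Wiberg bond orders in the IAO basis and charges are IAO charges.

Where do the atoms stand at the start of the stretch, and what has already been paid there? The calculation gives the answer at a point close to the reactant end: 2% into the stretch of the path in which the bonds change, the electronic energy at B3LYP-D3(BJ)/def2-SVP in the gas phase stands at 36.1 kcal/mol above the minimum at the reactant end of the path; C1-C5 is 2.12 Å long (bond order 0.04), C1-C4 is 1.72 Å long (0.90).

The next thing to know is the height of the top. The calculation gives a barrier of 72.7 kcal/mol in electronic energy above the minimum at the reactant end of the path at B3LYP-D3(BJ)/def2-SVP in the gas phase. Does a second functional with another basis move it? On the same geometries the calculation gives a barrier of 72.5 kcal/mol in electronic energy above the minimum at the reactant end of the path at ωB97M-V/def2-TZVP//B3LYP-D3(BJ)/def2-SVP in the gas phase. On the height, then, the blind forecast of 42.0 kcal/mol for the barrier in electronic energy above the minimum at the reactant end of the path at B3LYP-D3(BJ)/def2-SVP in the gas phase came out 30.7 kcal/mol too low.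

And where on the path is that top? According to the calculation, the transition state lies at 50% of the stretch of the path in which the bonds change. On the position, the blind forecast that the transition state would be late holds: judged by how far the bond changes have come, the transition state is late.

What remains to look at beyond the top is the new ring bond and the distance of C4 from C1. The calculation shows this on the product side: 75% into the stretch of the path in which the bonds change, the electronic energy at B3LYP-D3(BJ)/def2-SVP in the gas phase stands at 66.0 kcal/mol above the minimum at the reactant end of the path; C1-C5 is 1.69 Å long (bond order 0.73), C1-C4 is 2.33 Å long (0.10).

Is there any pause on the way? On the shape of the path, the blind forecast that the path would run in one stage holds: the path has a single stage.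

One question is left, the sequence of the two bond changes. The calculation gives two marks: C1-C4 reaches half of its change at 37% of the stretch of the path in which the bonds change, and C1-C5 reaches half of its change at 47% of that stretch. On the sequence, the blind forecast that C1-C4 would change before C1-C5 along the path has the numbers leaning its way: they put C1-C4 ahead, though not by enough on every measure for a firm call.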